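`C[S@@+:5]([CH2-:1])[CH2:4][CH:7](c1ccoc1)c1ccoc1`

The sulfur S5 carries a formal positive charge and three carbon groups: a methyl group, the carbanionic methylene C1 and the methylene C4. C4 is joined to C7, which bears two furan rings and the hydrogen H7. The step as drawn is `C[S@@+:5]([CH2-:1])[CH2:4][CH:7](c1ccoc1)c1ccoc1>>C[S:5][CH3:1].c1cc([C:7](c2ccoc2)=[CH2:4])co1`. The H7-C1 bond forms, while H7-C7 and C4-S5 break, and C7-C4 rises to a double bond. The step drawn here, read from left to right, is an alpha',beta elimination of a free sulfonium ylide over five centres, the ylide carbon taking the beta hydrogen, giving an alkene and a sulfide.

The forecaster reasoned that the ylide carbon C1 was a very strong base. It reasoned that the negative character developing at C7 would spread into both furan rings. Loss of the C4-S5 bond should relieve charge separation and give a neutral sulfide. The conjugated alkene should bring further stabilisation. The forecaster concluded that these features would make the elimination easy. The forecaster judged the reactant to be a high-energy species with its carbanion and sulfonium cation. Two neutral closed-shell products should lie beneath it. The forecaster expected a new H7-C1 bond and a new pi bond to outweigh the loss of a weak carbon-sulfur bond.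

What follows is electronic energy at ωB97M-V/def2-TZVP on geometries from B3LYP-D3(BJ)/def2-SVP in the gas phase wherever nothing else is named, with each barrier counted from the reactant at its lowest located minimum. How high is the saddle point? The calculation finds a 14.0 kcal/mol barrier in electronic energy above the reactant at its lowest located minimum at ωB97M-V/def2-TZVP//B3LYP-D3(BJ)/def2-SVP in the gas phase. The blind forecast of 17.0 kcal/mol for the barrier in electronic energy above the reactant at its lowest located minimum at ωB97M-V/def2-TZVP//B3LYP-D3(BJ)/def2-SVP in the gas phase came out 3.0 kcal/mol too high.

The minimum at the reactant end of the path offers a second starting point. From it the climb comes to a 13.9 kcal/mol barrier in electronic energy above the minimum at the reactant end of the path at ωB97M-V/def2-TZVP//B3LYP-D3(BJ)/def2-SVP in the gas phase.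

The same geometries also carry other levels of theory. Across them, on the geometries optimised at B3LYP-D3(BJ)/def2-SVP, the saddle point's and those of the minima on both sides, the barrier in electronic energy above the reactant at its lowest located minimum in the gas phase comes to 7.3 kcal/mol at B3LYP-D3(BJ)/def2-SVP, 11.0 kcal/mol at M06-2X/6-311+G(d,p), 13.4 kcal/mol at M06-2X/def2-TZVP, 13.8 kcal/mol at ωB97X-D/def2-TZVP and 14.0 kcal/mol at ωB97M-V/def2-TZVP. The geometry's own level serves as the reference for the shifts. In electronic energy in the gas phase, the change from B3LYP-D3(BJ)/def2-SVP to M06-2X/6-311+G(d,p)//B3LYP-D3(BJ)/def2-SVP raises the barrier, counted from the reactant at its lowest located minimum, by 3.7 kcal/mol. Next, in electronic energy in the gas phase, the change from B3LYP-D3(BJ)/def2-SVP to M06-2X/def2-TZVP//B3LYP-D3(BJ)/def2-SVP raises the barrier, counted from the reactant at its lowest located minimum, by 6.1 kcal/mol. Likewise, in electronic energy in the gas phase, the change from B3LYP-D3(BJ)/def2-SVP to ωB97X-D/def2-TZVP//B3LYP-D3(BJ)/def2-SVP raises the barrier, counted from the reactant at its lowest located minimum, by 6.5 kcal/mol.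

Now the energy of the whole step. The path has a reaction energy in electronic energy between the minima at the two ends of the path at ωB97M-V/def2-TZVP//B3LYP-D3(BJ)/def2-SVP in the gas phase that comes to -38.8 kcal/mol. It also has a reaction energy in electronic energy between the minima at the two ends of the path at B3LYP-D3(BJ)/def2-SVP in the gas phase that comes to -45.1 kcal/mol. The step shows a reaction energy in electronic energy between the separate, relaxed molecules of the two sides at ωB97M-V/def2-TZVP//B3LYP-D3(BJ)/def2-SVP in the gas phase that comes to -33.7 kcal/mol. The blind forecast of -30.0 kcal/mol for the reaction energy in electronic energy between the separate, relaxed molecules of the two sides at ωB97M-V/def2-TZVP//B3LYP-D3(BJ)/def2-SVP in the gas phase came out 3.7 kcal/mol too high.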